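The two molecules on the left carry their groups close to the atoms that react: `C/[N+:5]([CH2-:3])=[CH:6]/[C:7](C)=O.C/[CH:9]=[CH:4]\CC#N>>C[N:5]1[CH2:3][C@@H:4](CC#N)[C@@H:9](C)[C@H:6]1[C:7](C)=O`. In the left-hand molecule, N5 holds a methyl group and a formal positive charge, and it has two carbon neighbours that take part in the step. C3 is a methylene end with the formal negative charge, joined to N5 by a single bond. C6 is doubly bonded to N5 and carries a hydrogen and an acetyl group, whose carbonyl carbon is C7. In the alkene, C9 and C4 share a double bond; C9 bears a methyl group, and C4 bears a hydrogen and a cyanomethyl group.

As drawn, from left to right, this step is a 1,3-dipolar cycloaddition of an azomethine ylide to an alkene.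

Two bonds form, C6-C9 and C3-C4. C9-C4 and N5-C6 each drop to a single bond. The product carries a five-membered ring of four carbons and one nitrogen. On that ring the acetyl group, the methyl group and the cyanomethyl group sit on three neighbouring carbons, and the methyl group on nitrogen stays. Left open by these drawings are the place of the transition state on the path and its height.

Unless something else is named, an energy here is an electronic energy at B3LYP-D3(BJ)/def2-SVP in the gas phase and a barrier is counted from the complex of the two partners. Charges are IAO charges and bond orders are Wiberg bond orders in the IAO basis. The path runs in one stage. The atoms to watch along the path are C6 and C9 in one pair, C3 and C4 in the other. 26% of the way along the stretch of the path in which the bonds change, the electronic energy at B3LYP-D3(BJ)/def2-SVP in the gas phase lies 7.3 kcal/mol above the complex of the two partners; C6-C9 measures 2.71 Å (bond order 0.14), C3-C4 measures 2.33 Å (0.23).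

Where does the transition state lie? The transition state lies at 37% of the stretch of the path in which the bonds change. How far have the bond changes come at that point? Judged by how far the bond changes have come at the transition state, 31% on average (under 40% early, over 60% late), the transition state is early; the per cent of the stretch says where it lies on the way, which is another measure.

How high does it stand? The calculation assigns the step an 8.3 kcal/mol barrier in electronic energy above the complex of the two partners at B3LYP-D3(BJ)/def2-SVP in the gas phase. The second figure for this saddle point is a 10.9 kcal/mol barrier in electronic energy above the complex of the two partners at ωB97M-V/def2-TZVP//B3LYP-D3(BJ)/def2-SVP in the gas phase. Its shape in the calculation is exo, with methyl on the alkene as the reference group pointing away from the side of the dipole's middle atom. It is also s-cis: the non-reacting carbonyl group on C6 has its oxygen on the same side of its bond to C6 as the double bond to N5.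

On the other side of the transition state, C6-C9 and C3-C4 are the bonds to look at again. 73% of the way along the stretch of the path in which the bonds change, the electronic energy at B3LYP-D3(BJ)/def2-SVP in the gas phase lies 9.8 kcal/mol below the complex of the two partners; C6-C9 measures 2.17 Å (bond order 0.62), C3-C4 measures 1.63 Å (0.91).

The path goes on beyond the point at 73% of that stretch: the energy there is still 29.5 kcal/mol above the minimum at the product end of the path. The calculation gives a -39.3 kcal/mol reaction energy in electronic energy between the minima at the two ends of the path at B3LYP-D3(BJ)/def2-SVP in the gas phase.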